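`Fc1c(F)c(F)c(C2([S@H+:7][SiH2-:3])CC2)c(F)c1F`

We have to make Si3-H7 and break S7-H7, and the whole change goes on the board here: `Fc1c(F)c(F)c(C2([S@H+:7][SiH2-:3])CC2)c(F)c1F>>Fc1c(F)c(F)c(C2([S:7][SiH3:3])CC2)c(F)c1F`. The step drawn here, read from left to right, is a shift of a hydrogen from sulfur to silicon in the Lewis adduct of a silylene with a single thiol molecule, the second half of the insertion into the S-H bond, computed in the gas phase.

Let us read the left side slowly. H7 sits on S7, and S7 carries a formal plus charge. S7 holds three bonds, to H7, to Si3 and to a carbon of a cyclopropane ring. Si3 carries a formal minus charge and, besides the bond to S7, two hydrogens. The cyclopropane ring has three carbons. Its substituted carbon also carries a phenyl ring with five fluorines.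

Now the right side. The formal charges are gone. S7 holds two bonds, to Si3 and to the ring carbon. Si3 holds three hydrogens, the former H7 among them, and the bond to S7. The fluorinated ring and the cyclopropane ring stand alike on both sides of the arrow. Si3 and S7 are bonded on both sides as well. So H7 is the one atom that changes its partner, passing from one end of that link to the other.

Three things stay open for us at the board: where the transition state lies, how high it stands, and how far the bonds have come there. We need two conventions to talk about that. Unless something else is named, barriers are counted from the minimum at the reactant end of the path and given in electronic energy, in the gas phase, at B3LYP-D3(BJ)/def2-SVP. Throughout, the charges are IAO charges and the bond orders are of Wiberg's kind, in the IAO basis.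

We look at H7 and its distances to Si3 and S7: the point at 1% of the stretch of the path in which the bonds change has an electronic energy at B3LYP-D3(BJ)/def2-SVP in the gas phase of 7.3 kcal/mol above the minimum at the reactant end of the path, with 2.34 Å for Si3-H7 (bond order 0.05), 1.36 Å for S7-H7 (0.91).

Where does the transition state lie? The transition state lies at 61% of the stretch of the path in which the bonds change.

How high is that saddle point? The calculation gives a 10.8 kcal/mol barrier at B3LYP-D3(BJ)/def2-SVP in the gas phase, in electronic energy, above the minimum at the reactant end of the path. Beside it we set a 15.2 kcal/mol barrier at ωB97M-V/def2-TZVP//B3LYP-D3(BJ)/def2-SVP in the gas phase, in electronic energy, above the minimum at the reactant end of the path.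

How far have the bonds come at that saddle point? Judged by how far the bond changes have come at the transition state, 58% on average (under 40% early, over 60% late), the transition state is central; the per cent of the stretch says where it lies on the way, which is another measure. The path runs in one stage.

Now H7 again, with its distances to Si3 and S7: the point at 91% of the stretch of the path in which the bonds change has an electronic energy at B3LYP-D3(BJ)/def2-SVP in the gas phase of 5.9 kcal/mol above the minimum at the reactant end of the path, with 1.51 Å for Si3-H7 (bond order 0.84), 1.98 Å for S7-H7 (0.13). The point at 91% of that stretch is not the path's end: its energy stands 54.8 kcal/mol above the minimum at the product end of the path. The calculation finds a reaction energy of -48.9 kcal/mol at B3LYP-D3(BJ)/def2-SVP in the gas phase, in electronic energy, between the minima at the two ends of the path.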